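Question: which bonds change in `C[CH2:4][OH:3].CC(C)(C)/[CH:1]=[N:2]/C>>C[CH:4]=[O:3].CC(C)(C)[CH2:1][NH:2]C`, and where does the computed barrier of this step stand in its class?

C4 of the alcohol `C[CH2:4][OH:3]` carries a methyl group, two hydrogens, H4 among them, and the hydroxyl oxygen O3, which bears H3. C1 of the imine `C/[N:2]=[CH:1]/C(C)(C)C` carries a tert-butyl group and one hydrogen, and it is double-bonded to N2, which carries a methyl group. The step drawn here, read from left to right, is an uncatalysed transfer of two hydrogens from an alcohol to an imine.

H4 passes from C4 to C1, so C4-H4 breaks and H4-C1 forms. H3 passes from O3 to N2, so O3-H3 breaks and H3-N2 forms. C4-O3 rises to a double bond, and the alcohol becomes the aldehyde `CC=O`. C1-N2 drops to a single bond, and the imine becomes the secondary amine `C[NH:2][CH2:1]C(C)(C)C`, in which C1 is a methylene group between the tert-butyl group and N2.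

The geometries are those optimised in the gas phase, and a solvent model enters by single-point energies on them; each barrier stands above the separated molecules; every barrier here is an electronic energy at B3LYP-D3(BJ)/def2-SVP. This step's barrier is 18.6 kcal/mol in the gas phase and 19.3 kcal/mol in a conductor-like polarizable continuum model of toluene; that makes a shift of +0.7 kcal/mol. Across the 167 steps counted in this class, the shift of the barrier has +0.8 kcal/mol as its median and +0.4 kcal/mol to +1.1 kcal/mol as the span of eight in ten; this step, itself counted, lies within that span. Should a further step of the class come up, the barrier in the conductor-like model of toluene is estimated as the one in the gas phase plus 0.8 kcal/mol; that estimate has a margin of 0.4 kcal/mol, the farthest that the span runs from its median; what the margin covers is the shift's spread among the counted steps, not a model's error. Worked through for this step, 18.6 kcal/mol plus 0.8 kcal/mol equals 19.4 kcal/mol; computed in the conductor-like model of toluene, the barrier is 19.3 kcal/mol, and that leaves 0.1 kcal/mol, inside the margin; with nothing added the gap would be 0.7 kcal/mol. B3LYP-D3(BJ)/def2-SVP puts this step's gas-phase barrier too low: on the same geometries ωB97M-V/def2-TZVP gives 28.8 kcal/mol.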